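`CO[C:9]([CH:3]=[CH2:7])=[CH2:1].O=C1OC(=O)[CH:4]=[CH:6]1`

At the saddle point the reacting atoms C7, C3, C9, C1, C4 and C6 form a ring of six, and every bond that changes lies in this ring. The whole step is `CO[C:9]([CH:3]=[CH2:7])=[CH2:1].O=C1OC(=O)[CH:4]=[CH:6]1>>CO[C:9]1=[CH:3][CH2:7][C@H:6]2C(=O)OC(=O)[C@H:4]2[CH2:1]1`. These six atoms come from two molecules: the diene `CO[C:9]([CH:3]=[CH2:7])=[CH2:1]`, which bears a methoxy group on C9, and the cyclic anhydride `O=C1OC(=O)[CH:4]=[CH:6]1`, whose carbon-carbon double bond is C6-C4.

What must happen to the bonds? C7-C6 forms and C1-C4 forms, one at each methylene end of the diene. C7-C3 drops to a single bond, C9-C1 drops to a single bond, and C6-C4 drops to a single bond. C3-C9 rises to a double bond. The product `COC1=CC[C@H]2C(=O)OC(=O)[C@H]2C1` has a six-membered carbon ring joined along one edge to the five-membered anhydride ring. The approach studied is the exo one.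

Where do the geometries come from? The saddle point and the minima on both sides were optimised at B3LYP-D3(BJ)/def2-SVP in the gas phase. Each of the other levels is a single point on those structures.

How is the barrier counted? Throughout, barriers are counted from the separated molecules; unless something else is named they are given in electronic energy, in the gas phase, at B3LYP-D3(BJ)/def2-SVP.

What does a change of basis set alone, with the same functional name, do to the barrier? In the calculation, set against B3LYP-D3(BJ)/def2-SVP, B3LYP-D3(BJ)/6-31G(d)//B3LYP-D3(BJ)/def2-SVP moves the barrier, counted from the separated molecules, by 0.9 kcal/mol, which counts as about the same, both in electronic energy in the gas phase.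

What does the step to the first of the three triple-zeta levels do? Here, set against B3LYP-D3(BJ)/def2-SVP, M06-2X/def2-TZVP//B3LYP-D3(BJ)/def2-SVP raises the barrier, counted from the separated molecules, by 6.4 kcal/mol, both in electronic energy in the gas phase.

And the two remaining levels, whose names begin alike? For one of them, set against B3LYP-D3(BJ)/def2-SVP, ωB97M-V/def2-TZVP//B3LYP-D3(BJ)/def2-SVP raises the barrier, counted from the separated molecules, by 7.2 kcal/mol, both in electronic energy in the gas phase. For the other, set against B3LYP-D3(BJ)/def2-SVP, ωB97X-D/def2-TZVP//B3LYP-D3(BJ)/def2-SVP raises the barrier, counted from the separated molecules, by 7.6 kcal/mol, both in electronic energy in the gas phase.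

How high, then, is the barrier itself at each level, taken in the same order? Computed for this exo saddle point, the barrier in electronic energy above the separated molecules in the gas phase, always with the saddle point and the minima on both sides as optimised at B3LYP-D3(BJ)/def2-SVP, comes to 8.5 kcal/mol at B3LYP-D3(BJ)/def2-SVP, 7.6 kcal/mol at B3LYP-D3(BJ)/6-31G(d), 14.9 kcal/mol at M06-2X/def2-TZVP, 15.7 kcal/mol at ωB97M-V/def2-TZVP and 16.2 kcal/mol at ωB97X-D/def2-TZVP.

What separates the two sides of the step in energy? At the geometry's own level the calculation finds a reaction energy of -46.3 kcal/mol in electronic energy between the separate, relaxed molecules of the two sides at B3LYP-D3(BJ)/def2-SVP in the gas phase. With the other basis set comes a reaction energy of -45.5 kcal/mol in electronic energy between the separate, relaxed molecules of the two sides at B3LYP-D3(BJ)/6-31G(d)//B3LYP-D3(BJ)/def2-SVP in the gas phase. Next stands a reaction energy of -44.3 kcal/mol in electronic energy between the separate, relaxed molecules of the two sides at M06-2X/def2-TZVP//B3LYP-D3(BJ)/def2-SVP in the gas phase. The fourth value is a reaction energy of -46.5 kcal/mol in electronic energy between the separate, relaxed molecules of the two sides at ωB97M-V/def2-TZVP//B3LYP-D3(BJ)/def2-SVP in the gas phase. The list closes with a reaction energy of -46.3 kcal/mol in electronic energy between the separate, relaxed molecules of the two sides at ωB97X-D/def2-TZVP//B3LYP-D3(BJ)/def2-SVP in the gas phase.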